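`FC(F)[C:5]#[N+:6][S-:7].FC(F)(F)Oc1cccc([CH:3]=[O:9])c1`

A difluoromethyl group sits on C5 of `FC(F)[C:5]#[N+:6][S-:7]`. The difluoromethyl carbon bears two fluorines and one hydrogen. C5 is tied to N6 by a triple bond, N6 carries the formal plus charge, and S7, bonded to N6 alone, carries the formal minus charge. The other molecule is `FC(F)(F)Oc1cccc([CH:3]=[O:9])c1`. Its C3 bears one hydrogen and a benzene ring and is double-bonded to O9. On that ring a trifluoromethoxy group stands with one ring carbon between it and the carbon bonded to C3. C5 has only the difluoromethyl carbon and N6 as neighbours, and O9 has only C3.

Written out, the step is `FC(F)[C:5]#[N+:6][S-:7].FC(F)(F)Oc1cccc([CH:3]=[O:9])c1>>FC(F)[C:5]1=[N:6][S:7][C@H:3](c2cccc(OC(F)(F)F)c2)[O:9]1`.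

As drawn, from left to right, this step is a 1,3-dipolar cycloaddition of a nitrile sulfide to a carbonyl group.

Two bonds form, C5-O9 and S7-C3. The ring on the right has five members: one nitrogen, one sulfur, one oxygen and two carbons. In that ring O9 links C5 to C3, and S7 links C3 to N6. O9-C3 drops to a single bond. C5-N6 is drawn triple on the left and double on the right.

What remains open can only come from the calculation, traced from the reactant end to the product end. What follows is electronic energy at B3LYP-D3(BJ)/def2-SVP in the gas phase wherever nothing else is named, with each barrier counted from the complex of the two partners. The charges are IAO charges and the bond orders are of Wiberg's kind, in the IAO basis.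

Take C5-O9 and S7-C3, the two contacts that become the new bonds. How long are they on the climb, and what energy goes with them there? 25% into the stretch of the path in which the bonds change, the electronic energy at B3LYP-D3(BJ)/def2-SVP in the gas phase stands at 8.5 kcal/mol above the complex of the two partners; C5-O9 is 2.17 Å long (bond order 0.13), S7-C3 is 2.83 Å long (0.16).

Where on the path does the transition state lie? The transition state lies at 44% of the stretch of the path in which the bonds change.

How far have the bond changes come at that point? Judged by how far the bond changes have come at the transition state, 34% on average (under 40% early, over 60% late), the transition state is early; the per cent of the stretch says where it lies on the way, which is another measure.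

How high does the transition state stand? The calculation puts the climb at an 11.5 kcal/mol barrier in electronic energy above the complex of the two partners at B3LYP-D3(BJ)/def2-SVP in the gas phase. Beside it stands a 12.2 kcal/mol barrier in electronic energy above the complex of the two partners at ωB97M-V/def2-TZVP//B3LYP-D3(BJ)/def2-SVP in the gas phase.

Back to C5-O9 and S7-C3 on the way down from the transition state. How long are they there, and what energy goes with them? 97% into the stretch of the path in which the bonds change, the electronic energy at B3LYP-D3(BJ)/def2-SVP in the gas phase stands at 15.4 kcal/mol below the complex of the two partners; C5-O9 is 1.38 Å long (bond order 1.00), S7-C3 is 2.10 Å long (0.82).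

At 97% of that stretch the path is not yet at its end: the energy there lies 5.7 kcal/mol above the minimum at the product end of the path. The whole path carries a reaction energy of -21.1 kcal/mol in electronic energy between the minima at the two ends of the path at B3LYP-D3(BJ)/def2-SVP in the gas phase. On the same geometries the more reliable ωB97M-V/def2-TZVP gives this step a reaction energy of -32.9 kcal/mol.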